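`Fc1ccc([C:1]#[N+:6][O-:8])cc1.OC[C:9]#[CH:4]`

We begin with the ring of five reacting atoms at the saddle point, C1, N6, O8, C9 and C4, and we write the whole step beside it on the board: `Fc1ccc([C:1]#[N+:6][O-:8])cc1.OC[C:9]#[CH:4]>>OC[c:9]1[o:8][n:6][c:1](-c2ccc(F)cc2)[cH:4]1`. As drawn, from left to right, this step is a 1,3-dipolar cycloaddition of a nitrile oxide to an alkyne.

Let us read the left side atom by atom. In `[O-:8][N+:6]#[C:1]c1ccc(F)cc1`, C1 carries the fluorinated benzene ring and is joined to N6, which bears the formal positive charge, and N6 is joined to O8, which bears the formal negative charge. In `[CH:4]#[C:9]CO`, C9 carries the hydroxymethyl group and C4 is the terminal carbon with its hydrogen. Now the right side. In `OC[c:9]1[cH:4][c:1](-c2ccc(F)cc2)[n:6][o:8]1` the same five atoms are bonded in one ring, with C1 carrying the fluorinated benzene ring, C9 the hydroxymethyl group, and C4 standing between them with its hydrogen. Two bonds form, C1-C4 and O8-C9.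

That is what the drawing tells us, and what remains open we put as questions. How high is the barrier to that ring? How much energy separates the two sides? And how far do those two numbers differ from one level of theory to another?

The saddle point and the minima on both sides were optimised at B3LYP-D3(BJ)/def2-SVP, and every other level we use is a single point on those structures. Here the level is B3LYP-D3(BJ)/def2-SVP in the gas phase, energies are told in electronic energy and a barrier is measured from the separated molecules, save where something else is named. The climb to the ring comes out as a barrier of 6.0 kcal/mol in electronic energy above the separated molecules at B3LYP-D3(BJ)/def2-SVP in the gas phase. Across the whole step, the calculation finds a reaction energy that comes to -83.4 kcal/mol in electronic energy between the separate, relaxed molecules of the two sides at B3LYP-D3(BJ)/def2-SVP in the gas phase.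

Now we keep the basis set and take another functional, PBE0-D3(BJ)/def2-SVP. The new line on the board for the climb is a barrier of 6.4 kcal/mol in electronic energy above the separated molecules at PBE0-D3(BJ)/def2-SVP//B3LYP-D3(BJ)/def2-SVP in the gas phase. Beside it we write a reaction energy that comes to -91.2 kcal/mol in electronic energy between the separate, relaxed molecules of the two sides at PBE0-D3(BJ)/def2-SVP//B3LYP-D3(BJ)/def2-SVP in the gas phase. Going from B3LYP-D3(BJ)/def2-SVP to PBE0-D3(BJ)/def2-SVP//B3LYP-D3(BJ)/def2-SVP, in electronic energy in the gas phase, moves the barrier, counted from the separated molecules, by 0.4 kcal/mol: the two values count as about the same.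

The remaining level, M06-2X/def2-TZVP, changes the functional and the basis set at once. Here the climb comes out as a barrier of 13.9 kcal/mol in electronic energy above the separated molecules at M06-2X/def2-TZVP//B3LYP-D3(BJ)/def2-SVP in the gas phase. For the step as a whole we write down a reaction energy that comes to -81.7 kcal/mol in electronic energy between the separate, relaxed molecules of the two sides at M06-2X/def2-TZVP//B3LYP-D3(BJ)/def2-SVP in the gas phase. Going from B3LYP-D3(BJ)/def2-SVP to M06-2X/def2-TZVP//B3LYP-D3(BJ)/def2-SVP, in electronic energy in the gas phase, raises the barrier, counted from the separated molecules, by 7.9 kcal/mol.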